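Question: for the step `Cl[C:1]#[N+:2][N-:6]c1ccccc1.FC(F)(F)[N:8]=[CH2:5]>>FC(F)(F)[N:8]1[C:1](Cl)=[N:2][N:6](c2ccccc2)[CH2:5]1`, which bonds change, and how high is its barrier?

At the saddle point the reacting atoms form a ring of five atoms: C1, N2, N6, C5 and N8. Three of them come from `Cl[C:1]#[N+:2][N-:6]c1ccccc1`: C1 bears the chlorine and is drawn with a triple bond to N2, N2 carries a formal positive charge, and N6 carries a formal negative charge and the phenyl group. The other two come from `[CH2:5]=[N:8]C(F)(F)F`: C5 is the methylene end, drawn with a double bond to N8, and N8 bears the trifluoromethyl group. The chain C1, N2, N6 has two open ends, C1 and N6, and the pair C5, N8 has two ends to meet them. The product `FC(F)(F)[N:8]1[CH2:5][N:6](c2ccccc2)[N:2]=[C:1]1Cl` shows which end goes to which: N8 is bonded to C1, and C5 is bonded to N6. So C1-N8 forms and N6-C5 forms, two new bonds that close the ring. No bond breaks. C1-N2 drops to a double bond, and N8-C5 drops to a single bond. Counting neighbours atom by atom, C1 now holds chlorine, N2 and N8, and N6 holds N2, C5 and the phenyl group. Neither N2 nor N6 bears a formal charge in the drawn product. All of this happens in one step, with one saddle point between the complex of the two partners and the product. How high does that saddle point stand above the complex?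

Energies are electronic, at B3LYP-D3(BJ)/def2-SVP; the barrier is counted from the complex of the two partners; each number in a solvent rests on single points at the gas-phase geometries and is set against the gas phase; 0.5 kcal/mol or less counts as about the same. For this step the calculation gives a barrier of 2.8 kcal/mol in the gas phase. The phenyl group stays on N6 through the whole step, as does the chlorine on C1. With the conductor-like model, acetonitrile raises the barrier by 1.0 kcal/mol; toluene raises it by 0.5 kcal/mol: the second counts as about the same as in the gas phase. C5 keeps both of its hydrogens in the same step. With SMD, acetonitrile raises the barrier by 0.8 kcal/mol; toluene raises it by 0.1 kcal/mol: the second counts as about the same as in the gas phase. For each solvent the two continuum models, the conductor-like one and SMD, give barriers within 0.5 kcal/mol of each other. The charges are IAO charges. The labelled atoms are C1, N2 and N6 of the chain and C5 and N8 of the other partner, and at them C1-N8 and N6-C5 form, C1-N2 drops to a double bond and N8-C5 drops to a single bond. The labelled atoms bear 0.13 e less charge, whatever its sign, at the transition state than at the reactant end of the path. In every 100 steps computed alike whose labelled atoms bear over 0.10 e less charge, signs aside, at the transition state, acetonitrile in the conductor-like model lowers the barrier in 31, raises it in 34 and leaves it about the same in 35: this step belongs to the 34 with the higher barrier; in SMD acetonitrile raises this step's barrier.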